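What does it cost to join a carbon to an imine carbon and hand a hydrogen from an acid group to the imine nitrogen in one step?

The reaction as drawn is `c1c(ccc(F)c1)/[N:3]=[CH:9]/[C@@H]1[C@]2(C)[C@H](C(C)(CCC2)C)C(=O)C=C1C.C1CC[N:7]([C@@H]1[C:11]([OH:4])=O)/[CH:6]=[CH:10]/C>>C[C@@H:10]([C@@H:9]([NH:3]c1ccc(F)cc1)[C@H]1C(C)=CC(=O)[C@H]2C(C)(C)CCC[C@@]21C)/[CH:6]=[N+:7]1/[C@H]([C:11]([O-:4])=O)CCC1`. What happens here is an addition of a proline enamine to an imine.

Two bonds form, C9-C10 and N3-H4, and one breaks, H4-O4. C9 is the imine carbon; besides its hydrogen it carries a ring carbon that stands between the methyl-bearing alkene carbon and a quaternary carbon with its own methyl group. N3 carries a para-fluorophenyl ring. On the other partner, C10 carries a methyl group and C6 is bonded to the ring nitrogen N7. The acid group stands on the ring carbon next to N7, and H4 sits on its oxygen O4. In the product, C6-C10 becomes a single bond, N7-C6 becomes double and C9-N3 drops to a single bond, with a positive charge on N7 and a negative one on O4.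

How close are C9 and C10 at the saddle, and where is H4 between O4 and N3? The saddle point has a C9-C10 length of 2.18 Å in the transition state, and the product has C9-C10 at 1.58 Å at the path's product end. For H4, the reactant has H4-O4 of length 1.00 Å at the path's reactant end, and the saddle point has H4-O4 at 1.73 Å in the transition state. The saddle point also has N3-H4 measuring 1.04 Å in the transition structure, and the product has an N3-H4 separation of 1.02 Å at the path's end.

How far has each bond changed at the transition state? For this question, the Wiberg bond orders were taken from GFN2-xTB. The three bonds that form or break carry a bond order of 0.37 for C9-C10 at the transition state, a bond order of 0.83 for N3-H4 and a bond order of 0.07 for H4-O4. The two bonds of the enamine unit show a bond order of 1.37 for C6-C10 and a bond order of 1.44 for N7-C6. At the imine and the acid group, the saddle point has a bond order of 1.36 for C9-N3 and a bond order of 1.43 for O4-C11.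

Now the energy: gas-phase free energy (low modes treated after Grimme, 1 atm and 298 K) is meant, counted from the separate molecules, if nothing else is said. The neural network potential OrbMol v2 yielded both geometries and energies. How high is the climb? The calculation puts the step at a barrier of 32.0 kcal/mol. And where does the product side stand? The computed figure is a reaction energy of 16.5 kcal/mol, between the isolated, relaxed molecules of both sides. The path was traced from a single initial conformer. The potential aims to copy ωB97M-V with def2-TZVPD. To agree with DFT on similar steps, the energy of the saddle point was lowered by three tenths of a kcal/mol.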